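The forecaster's first thought on seeing `CC(=O)[CH:6]=[N+:4]=[N-:9].C/[CH:2]=[CH:8]/C1OCCO1>>CC(=O)[C@H:6]1[N:4]=[N:9][C@@H:2](C)[C@@H:8]1C1OCCO1` was that both new bonds should form in one transition state, though to unequal extents. The step drawn here, read from left to right, is a 1,3-dipolar cycloaddition of a diazo compound to an alkene. Partner A is `CC(=O)[CH:6]=[N+:4]=[N-:9]`, which bears N4, C6 and N9, and partner B is `C/[CH:2]=[CH:8]/C1OCCO1`, which bears C2 and C8.

What can be read from the drawing? C6 carries the acetyl group and is joined to N4, and N4 is joined to N9. C2 carries the methyl group, and C8 carries the five-membered ring with its two oxygens. C6-C8 and N9-C2 form. C6-N4 drops to a single bond, and C8-C2 drops to a single bond. The product is a five-membered ring of C6, N4, N9, C2 and C8.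

What would somebody with only these drawings say next? The forecaster reasoned that the diazo carbon would carry the nucleophilic character of the dipole and that the terminal nitrogen would be the electrophilic end. It expected the acetyl group to temper that character. The forecaster argued that the alkene should lack a strong withdrawing or donating group. It reasoned that the frontier orbital match should be only moderate, and that the barrier above the weakly bound complex should carry the cost. The forecaster expected the carbon-carbon bond to be more advanced than the nitrogen-carbon bond, since carbon-to-carbon overlap should drive the interaction. The forecaster pictured both forming bonds as engaged but unfinished, and it concluded that the saddle point would sit in the central region between complex and product.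

What has to be known first is what the climb is made of, and how high it is. What follows is electronic energy at ωB97M-V/def2-TZVP on geometries from B3LYP-D3(BJ)/def2-SVP in the gas phase, with each barrier counted from the complex of the two partners, wherever nothing else is named.

Which partner pays the greater price for deforming? The electronic distortion energy of partner A at B3LYP-D3(BJ)/def2-SVP in the gas phase, 24.8 kcal/mol, is larger than that of partner B, 11.7 kcal/mol. What separates the filled orbitals of one partner from the empty orbitals of the other? The gap from the HOMO of partner A to the LUMO of partner B at B3LYP-D3(BJ)/def2-SVP, 7.0 eV, is larger than the gap from the HOMO of partner B to the LUMO of partner A at B3LYP-D3(BJ)/def2-SVP, 4.7 eV.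

Does the path stop anywhere on its way from the complex to the ring? The path has a single stage. The whole step carries a reaction energy of -29.1 kcal/mol at ωB97M-V/def2-TZVP//B3LYP-D3(BJ)/def2-SVP in the gas phase, in electronic energy, between the minima at the two ends of the path.

How high, then, is the saddle point, and can one method alone be trusted on that question? One set of structures, the saddle point and the minima on both sides as optimised at B3LYP-D3(BJ)/def2-SVP, gives a barrier in electronic energy above the complex of the two partners in the gas phase of 24.5 kcal/mol at B3LYP-D3(BJ)/def2-SVP, 23.1 kcal/mol at B3LYP-D3(BJ)/6-31G(d), 25.2 kcal/mol at M06-2X/6-31G(d), 28.3 kcal/mol at M06-2X/def2-TZVP and 26.4 kcal/mol at ωB97M-V/def2-TZVP. The blind forecast of 22.0 kcal/mol for the barrier in electronic energy above the complex of the two partners at ωB97M-V/def2-TZVP//B3LYP-D3(BJ)/def2-SVP in the gas phase proved 4.4 kcal/mol too low.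

The geometry of the saddle point needs the same scrutiny, one forming bond at a time. What separates the two carbons? The optimised structure has a C6-C8 distance of 2.20 Å at the transition state. The forecast of 2.25 Å for C6-C8 proved 0.05 Å too long, which counts as a hit. The reference for that distance is a C6-C8 distance of 1.52 Å at the product end of the path.

And what separates the nitrogen from its carbon? The same structure has an N9-C2 distance of 2.20 Å at the transition state. The forecast of 2.45 Å for N9-C2 proved 0.25 Å too long. The reference here is an N9-C2 distance of 1.49 Å at the product end of the path.

Distances alone leave open how much bonding is present. The bond orders are of Wiberg's kind, in the IAO basis and the charges are IAO charges, at B3LYP-D3(BJ)/def2-SVP. What do the forming bonds carry at the saddle point? The bond order of C6-C8 at the transition state, 0.35, and that of N9-C2, 0.34, are about the same. And what remains in the bonds that must give up order? The computed structure has a C6-N4 bond order of 1.23 at the transition state, a C8-C2 bond order of 1.51 and an N4-N9 bond order of 2.25.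

Has charge passed from one partner to the other? The calculation leaves a net charge of 0.01 e on partner A at the transition state and a net charge of -0.01 e on partner B at the transition state.

One question remains: how far along the path does the saddle point stand? Each forming bond can be asked in turn. C6-C8 has made 36% of its change in bond order at the transition state, and N9-C2 has made 35% of its change in bond order. C6-C8 and N9-C2 are about equally far along at the transition state. On average the two forming bonds stand at 35% of their change in bond order at the transition state. The blind forecast that the transition state would be central does not hold: the saddle point is early.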